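On seeing the structures, the forecaster thought of which atoms should pair up. The step as drawn is `C[C:6]1=[N+:3]([O-:1])CCC1.C/[CH:2]=[CH:5]/C=O>>C[C@@:6]12CCC[N:3]1[O:1][C@H:5](C=O)[C@H:2]2C`. The step drawn here, read from left to right, is a 1,3-dipolar cycloaddition of a nitrone to an alkene. Partner A is `C[C:6]1=[N+:3]([O-:1])CCC1`, which bears O1, N3 and C6, and partner B is `C/[CH:2]=[CH:5]/C=O`, which bears C2 and C5. Partner A is built on a five-membered ring in which C6 carries a methyl group, N3 carries the formal positive charge and O1, attached to N3, carries the formal negative charge. The remaining ring atoms of partner A are three methylene groups. Partner B is an open chain with a trans double bond between C2 and C5, where C2 carries a methyl group and C5 carries the formyl group. C6-C2 and O1-C5 form as new bonds, C6-N3 drops to a single bond, and C2-C5 drops to a single bond. The product keeps the ring of partner A and gains a second ring made of O1, N3, C6, C2 and C5. The methyl group stays on C6, the second methyl group stays on C2, and the formyl group stays on C5.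

The forecaster mistook C6 for the nucleophilic end of the dipole, which in a nitrone is the oxygen. It reasoned that C2 should be the electrophilic end of the alkene. The forecaster concluded that the carbon-carbon bond should be the one electronically favoured to lead. Two features should push against a very short C6-C2 distance. The forecaster pictured C6 as becoming a quaternary centre. It pictured C2 as bringing a methyl group of its own to the same contact. The two forming bonds were expected to come out close in length, with C6-C2 the shorter of them. The same two methyl groups should raise the barrier above that of a pair without them. The forecaster argued that the reaction should be strongly exothermic. It reasoned that the forming bonds should still be long at the saddle point compared with their final values. The transition state should therefore lie early on the path.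

The calculation takes up these questions in turn: the two lengths, then the progress of the bonds, then the energies. The saddle point in question is endo and s-cis, with the oxygen of the carbonyl group on the same side of its bond to C5 as the double bond C2-C5. The optimised structure places C6-C2 at 1.96 Å at the transition state. The forecast of 2.20 Å for C6-C2 was 0.24 Å too long. The oxygen end of the dipole shows O1-C5 at 2.27 Å. The forecast of 2.28 Å for O1-C5 was 0.01 Å too long, which counts as a hit. The finished ring has C6-C2 at 1.57 Å at the product end of the path and O1-C5 at 1.44 Å.

By bond order is meant the Wiberg bond order in the IAO basis, by charge the IAO charge, at B3LYP-D3(BJ)/def2-SVP. The saddle point carries a bond order of 0.54 for C6-C2 at the transition state and a bond order of 0.26 for O1-C5. The bonds drawn double in the partners stand at a bond order of 1.19 for C6-N3 and a bond order of 1.34 for C2-C5. C6-C2 stands at 56% of its change in bond order, and O1-C5 stands at 27% of its change in bond order. The two forming bonds have made 42% of their change in bond order on average. As to the look of the transition state, the blind forecast that the transition state would be early does not hold: this is a central transition state. At the transition state, C6-C2 is further along than O1-C5. Along the path C6-C2 changes before O1-C5. The calculation assigns the saddle point a synchronicity of 0.65 at the transition state. The path runs in one stage. The charges for the oxygen terminus pair -0.52 e on O1 at the reactant end of the path with -0.37 e on O1 at the transition state. For the alkene carbon bearing the methyl group, the pairing is -0.07 e on C2 at the reactant end of the path with -0.11 e on C2 at the transition state.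

The energies remain. What follows is electronic energy at ωB97M-V/def2-TZVP on geometries from B3LYP-D3(BJ)/def2-SVP in the gas phase, with each barrier counted from the complex of the two partners, wherever nothing else is named. Partner by partner, the 20.0 kcal/mol of electronic energy to distort partner A, the 16.4 kcal/mol of electronic energy to distort partner B and the electronic interaction energy of -30.3 kcal/mol between them add up to the barrier of 6.1 kcal/mol in electronic energy above the separated molecules at B3LYP-D3(BJ)/def2-SVP in the gas phase. The electronic distortion energy of partner B at B3LYP-D3(BJ)/def2-SVP in the gas phase, 16.4 kcal/mol, is smaller than that of partner A, 20.0 kcal/mol. Across the whole step the path has a -15.3 kcal/mol reaction energy in electronic energy between the minima at the two ends of the path at ωB97M-V/def2-TZVP//B3LYP-D3(BJ)/def2-SVP in the gas phase. For the saddle point itself, the calculation gives a 20.8 kcal/mol barrier in electronic energy above the complex of the two partners at ωB97M-V/def2-TZVP//B3LYP-D3(BJ)/def2-SVP in the gas phase. The blind forecast of 16.5 kcal/mol for the barrier in electronic energy above the complex of the two partners at ωB97M-V/def2-TZVP//B3LYP-D3(BJ)/def2-SVP in the gas phase was 4.3 kcal/mol too low.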